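Which bonds have to be made and broken in `O=[C:10]1[O:7][C@H:8]2[CH:3]=[CH:2][C@:6]1(C(F)(F)F)[C:1](Br)=[CH:4]2>>O=[C:10]=[O:7].FC(F)(F)[c:6]1[cH:2][cH:3][cH:8][cH:4][c:1]1Br`, and what is each molecule on its two sides?

The step drawn here, read from left to right, is a retro-Diels-Alder loss of carbon dioxide from the bicyclic adduct of a 2-pyrone and an alkyne.

C6-C10 and C8-O7 are the two bonds that break, and no two atoms that stand apart in the reactant become bonded. The reactant, `O=[C:10]1[O:7][C@H:8]2[CH:3]=[CH:2][C@:6]1(C(F)(F)F)[C:1](Br)=[CH:4]2`, is a bridged bicyclic lactone. Its carbocycle has six members and two carbon-carbon double bonds. The lactone bridge runs from C6 through the carbonyl carbon C10 and the ring oxygen O7 to C8. C6 is a quaternary carbon and carries the trifluoromethyl group, C8 carries one hydrogen, and C1, a neighbour of C6 and one end of the double bond C1-C4, carries the bromine. The product side holds two separate molecules. The first, `O=[C:10]=[O:7]`, is carbon dioxide, built from C10, O7 and the carbonyl oxygen, and in it O7-C10 rises to a double bond. The second, `FC(F)(F)[c:6]1[cH:2][cH:3][cH:8][cH:4][c:1]1Br`, is a benzene ring made of C1, C2, C3, C4, C6 and C8. The ring bonds C6-C2, C6-C1, C3-C8 and C8-C4, drawn single in the reactant, gain double-bond character. C2-C3 and C1-C4, the drawn double bonds of the reactant, become bonds of the benzene ring.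

The geometries, the harmonic frequencies and the energies all come from one level, B3LYP-D3(BJ)/def2-SVP in the gas phase; throughout this class one molecule becomes two; both reaction energies are taken between the separate, relaxed molecules of the two sides, the reactant side's energy being taken off the product side's; 298.15 K, every species an ideal gas at 1 atm. The correction of this step is -13.6 kcal/mol: its reaction energy is -51.0 kcal/mol in electronic energy and -64.6 kcal/mol in free energy. One molecule ends as two, so vibration has turned into free motion: the entropy term alone comes to -13.0 kcal/mol; the rest of the correction, -0.6 kcal/mol, is zero-point energy and thermal enthalpy. Across all classes, over 8,144 computed steps in which one molecule becomes two (none larger than 24 non-hydrogen atoms), -15.1 kcal/mol is the median correction, and from -17.1 kcal/mol to -13.3 kcal/mol lie four in five; a step of an unknown class can go by this: take 15.1 kcal/mol off its electronic reaction energy, give or take 2.0 kcal/mol. The margin is too narrow for some kinds of splitting, though, which take off about 18 kcal/mol. In this class by itself 367 steps are counted: a median correction of -13.5 kcal/mol, with four in five from -14.4 kcal/mol to -12.9 kcal/mol; the step told here stands inside that range. The class's rule gives a further step's reaction energy in free energy as its electronic reaction energy less 13.5 kcal/mol, give or take 0.9 kcal/mol (how far that range reaches from its median); neither margin says how accurate a reaction energy is at this level: each measures the spread of the correction. This step by the coarser rule: -66.1 kcal/mol, against -64.6 kcal/mol from the calculation, a gap of 1.5 kcal/mol, inside that rule's margin of 2.0 kcal/mol. With the class's median instead, -51.0 kcal/mol less 13.5 kcal/mol makes -64.5 kcal/mol, 0.1 kcal/mol away from the computed -64.6 kcal/mol, inside the class's margin of 0.9 kcal/mol; on this step the class's rule is the closer of the two.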